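`CC[CH2:10]/[CH:2]=[CH:11]\[CH:5]=[CH:8]/[C:3](F)=[CH2:1]`

As drawn, C10 carries an ethyl group and the hydrogen H10, while C3 carries a fluorine and stands next to the methylene end C1: `CC[CH2:10]/[CH:2]=[CH:11]\[CH:5]=[CH:8]/[C:3](F)=[CH2:1]>>CC\[CH:10]=[CH:2]/[CH:11]=[CH:5]\[CH:8]=[C:3](\F)[CH3:1]`. As drawn, from left to right, this step is a [1,7]-sigmatropic hydrogen shift. The chain between the two ends runs C10, C2, C11, C5, C8, C3, C1. The bond H10-C1 forms and H10-C10 breaks. The reactant is drawn with double bonds at C2-C11, C5-C8 and C3-C1, the product with double bonds at C10-C2, C11-C5 and C8-C3.

From these structures, the forecaster pictured the chain coiled so that its two ends approach each other. It reasoned that the inner cis double bonds should allow this coil. The forecaster argued that the transition state should be cyclic and delocalized over the chain. It thought the fluorine should matter only marginally at a position off both termini. For the overall step, the forecaster reasoned that a more substituted double bond at the fluorine and the loss of the terminal methylene should favour the product. It expected the cis double bonds of the product to offset part of that.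

What follows is electronic energy at ωB97M-V/def2-TZVP on geometries from B3LYP-D3(BJ)/def2-SVP in the gas phase wherever nothing else is named, with each barrier counted from the reactant at its lowest located minimum. The calculation places the saddle point at a barrier in electronic energy above the reactant at its lowest located minimum at ωB97M-V/def2-TZVP//B3LYP-D3(BJ)/def2-SVP in the gas phase that comes to 27.3 kcal/mol. The blind forecast of 22.0 kcal/mol for the barrier in electronic energy above the reactant at its lowest located minimum at ωB97M-V/def2-TZVP//B3LYP-D3(BJ)/def2-SVP in the gas phase lies 5.3 kcal/mol under the calculated value.

The kinds of energy can now be taken in turn. Zero-point motion enters with a barrier in electronic energy with zero-point energy above the reactant at its lowest located minimum at ωB97M-V/def2-TZVP//B3LYP-D3(BJ)/def2-SVP in the gas phase that comes to 24.4 kcal/mol. The next kind appears as a barrier in enthalpy above the reactant at its lowest located minimum at ωB97M-V/def2-TZVP//B3LYP-D3(BJ)/def2-SVP in the gas phase that comes to 23.6 kcal/mol. The free energy of activation is the free-energy difference between the saddle point and the reactant, the quantity that governs the rate of a step. For this step the calculation reaches a barrier in free energy (harmonic, 1 atm) above the reactant at its lowest located minimum at ωB97M-V/def2-TZVP//B3LYP-D3(BJ)/def2-SVP in the gas phase that comes to 26.8 kcal/mol. A different treatment of the low modes brings a barrier in free energy (low modes after Grimme, 1 atm) above the reactant at its lowest located minimum at ωB97M-V/def2-TZVP//B3LYP-D3(BJ)/def2-SVP in the gas phase that comes to 25.8 kcal/mol. The other standard state appears in a barrier in free energy (harmonic, 1 M) above the reactant at its lowest located minimum at ωB97M-V/def2-TZVP//B3LYP-D3(BJ)/def2-SVP in the gas phase that comes to 26.8 kcal/mol and in a barrier in free energy (low modes after Grimme, 1 M) above the reactant at its lowest located minimum at ωB97M-V/def2-TZVP//B3LYP-D3(BJ)/def2-SVP in the gas phase that comes to 25.8 kcal/mol.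

Where does the count start? A second starting point is the minimum at the reactant end of the path, and it gives a barrier in electronic energy above the minimum at the reactant end of the path at ωB97M-V/def2-TZVP//B3LYP-D3(BJ)/def2-SVP in the gas phase that comes to 21.1 kcal/mol.

The path ends with a reaction energy of -6.6 kcal/mol in electronic energy between the minima at the two ends of the path at ωB97M-V/def2-TZVP//B3LYP-D3(BJ)/def2-SVP in the gas phase. The calculation also has a reaction energy of -6.1 kcal/mol in electronic energy between the minima at the two ends of the path at B3LYP-D3(BJ)/def2-SVP in the gas phase. The step has a reaction energy of -3.8 kcal/mol in electronic energy between the separate, relaxed molecules of the two sides at ωB97M-V/def2-TZVP//B3LYP-D3(BJ)/def2-SVP in the gas phase. The blind forecast of -4.0 kcal/mol for the reaction energy in electronic energy between the separate, relaxed molecules of the two sides at ωB97M-V/def2-TZVP//B3LYP-D3(BJ)/def2-SVP in the gas phase lies 0.2 kcal/mol under the calculated value and counts as a hit.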